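On the page stands `CC(C)[C:5](C)=[N+:2]=[CH-:6].[CH4:3]>>CC(C)[CH:5](C)/[N:2]=[CH:6]\[CH3:3]`. The forecaster pictured one concerted insertion of the dipole into a carbon-hydrogen bond of methane, with C3 going to C6 and H3 going to C5. C5 carries a methyl and an isopropyl group, and N2 stands between C5 and C6. The forecaster reasoned that methane would be the worst choice for this because its carbon-hydrogen bond was strong and unactivated. It judged that the two alkyl groups would make C5 less electrophilic and so raise the barrier. Bending to span the dipole should add a further cost. The forecaster argued that turning a high-energy ylide into an ordinary imine would count against all this. The forecaster guessed a figure for the barrier from that weighing. It guessed lengths as well: C3-H3 should be moderately stretched and C5-H3 should stay clearly longer than a normal carbon-hydrogen bond. The transition state should stand midway between reactant and product.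

What has to be known before any of this can be tested? Which molecule is which: partner A is `[CH-:6]=[N+:2]=[C:5](C)C(C)C`, which bears N2, C5 and C6, and partner B is `[CH4:3]`, which bears C3 and H3. Which pairing of frontier orbitals lies closer? The gap from the HOMO of partner B to the LUMO of partner A at B3LYP-D3(BJ)/def2-SVP, 10.5 eV, is larger than the gap from the HOMO of partner A to the LUMO of partner B at B3LYP-D3(BJ)/def2-SVP, 7.1 eV. Is there a true saddle point between the two ends? The optimised structure has a single imaginary frequency of 1341i cm-1. What does that mode move? C3-H3 makes up 53% of the stretching of the three forming and breaking bonds in the imaginary mode, and C5-H3 makes up 47% of the stretching of the three forming and breaking bonds in the imaginary mode. C3-C6 makes up 0% of the stretching of the three forming and breaking bonds in the imaginary mode. Does the path pause anywhere on the way? Along the path the bonds change in one stage.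

Now the hydrogen, and the bond it leaves. Partner B enters with a C3-H3 distance of 1.10 Å at the reactant end of the path. Next comes a C3-H3 distance of 1.44 Å at the transition state. The forecast of 1.36 Å for C3-H3 was 0.08 Å too short, which counts as a hit. The same test applies at C5, where H3 arrives. The product carries a C5-H3 distance of 1.11 Å at the product end of the path, and the step passes through a C5-H3 distance of 1.34 Å at the transition state. The forecast of 1.42 Å for C5-H3 was 0.08 Å too long, which counts as a hit. What of the third bond? For C3-C6 the path runs from a C3-C6 distance of 2.44 Å at the transition state to a C3-C6 distance of 1.51 Å at the product end of the path.

Distances say where atoms are; how much bond exists at that point is a separate question. The charges are IAO charges and the bond orders are of Wiberg's kind, in the IAO basis, at B3LYP-D3(BJ)/def2-SVP. The transition state holds a bond order of 0.49 for C5-H3 at the transition state, a bond order of 0.47 for C3-H3 and a bond order of 0.36 for C3-C6. How far has each bond come from its start? C5-H3 has covered 53% of the way to its product bond order, and C3-H3 has covered 53% of the way to its product bond order. C3-C6 has covered 35% of the way to its product bond order. The step has a synchronicity of 0.87 at the transition state. The three forming and breaking bonds have made 47% of their change in bond order on average at the transition state. The blind forecast that the transition state would be central holds: this is a central transition state.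

All that remains is the height of the climb. Energies are given in electronic energy at ωB97M-V/def2-TZVP//B3LYP-D3(BJ)/def2-SVP in the gas phase, unless something else is named, and a barrier is counted from the separated molecules. On the geometries optimised at B3LYP-D3(BJ)/def2-SVP, the saddle point's and those of the minima on both sides, the barrier in electronic energy above the separated molecules in the gas phase comes to 42.4 kcal/mol at B3LYP-D3(BJ)/def2-SVP, 46.5 kcal/mol at M06-2X/def2-TZVP and 45.0 kcal/mol at ωB97M-V/def2-TZVP. The blind forecast of 38.0 kcal/mol for the barrier in electronic energy above the separated molecules at ωB97M-V/def2-TZVP//B3LYP-D3(BJ)/def2-SVP in the gas phase was 7.0 kcal/mol too low.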